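`COC(=O)[C:8]1=[C:7](c2cccc(Cl)c2)[N:6](C)[C:4](=[O:5])[C:1]1=[O:9]`

N6-C4 and C4-C1 are the bonds to look at in `COC(=O)[C:8]1=[C:7](c2cccc(Cl)c2)[N:6](C)[C:4](=[O:5])[C:1]1=[O:9]>>COC(=O)[C:8](/[C:7](c1cccc(Cl)c1)=[N:6]/C)=[C:1]=[O:9].[C-:4]#[O+:5]`. As drawn, from left to right, this step is a loss of carbon monoxide from a pyrrole-2,3-dione to an imidoylketene.

Which bonds have to be made and broken? Two bonds break, N6-C4 and C4-C1. No two atoms that stand apart in the reactant are newly joined in the products, so nothing forms between new partners. The other changes are changes of bond order along the atoms that stay bonded.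

What does the reactant hold? It is a five-membered ring of C1, C4, N6, C7 and C8. C1 and C4 are neighbouring ring carbonyl carbons: C1 bears O9 and C4 bears O5. N6 carries a methyl group. C7 carries a chlorophenyl ring, with the chlorine meta to C7. C8 carries the methyl ester group, and C7 and C8 share the ring's carbon-carbon double bond.

What leaves the ring? C4 and O5 leave as one unit. With N6-C4 and C4-C1 gone, the ring is open, and C4 is bonded to O5 alone. C4-O5 is drawn as the triple bond of carbon monoxide, with a formal negative charge on C4 and a formal positive charge on O5.

What is new in the open chain? N6-C7 rises to a double bond, which makes C7 an imine carbon. C8-C7 drops to a single bond. C1-C8 rises to a double bond, so C1 now bears two double bonds, one to C8 and one to O9: this is the ketene unit. The methyl group, the chlorophenyl ring and the ester group stay on N6, C7 and C8.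

Gas phase, electronic energies, barriers from the reactant at its lowest located minimum; the geometries come from B3LYP-D3(BJ)/def2-SVP. At B3LYP-D3(BJ)/def2-SVP this step's barrier is 45.4 kcal/mol, at B3LYP-D3(BJ)/def2-TZVP 40.2 kcal/mol: a move by -5.2 kcal/mol. The 84 steps of its class computed alike show -4.9 kcal/mol in the median for that change, eight of ten between -5.8 kcal/mol and -4.6 kcal/mol: this step lies inside that span. The barrier at B3LYP-D3(BJ)/def2-SVP with the class's median added came within 0.9 kcal/mol of the barrier at B3LYP-D3(BJ)/def2-TZVP in eight of ten or more of these steps: allow for as much on a next step of the class. For this step too the sum came within the allowance: 40.5 kcal/mol, 0.3 kcal/mol from its barrier at B3LYP-D3(BJ)/def2-TZVP.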